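A: Start with the bonds. In `C[CH:8](C(O)(O)[C:9](O)=[O:1])[OH:5]` two bonds break, C8-H8 and O5-H5. Two bonds form, C9-H8 and O1-H5. The product is `C[C:8](C(O)(O)[CH:9](O)[OH:1])=[O:5]`.

B: So both hydrogens leave the alcohol end, one from carbon C8 and one from oxygen O5, and both arrive at the acid carbonyl, the former H8 on C9 and the former H5 on O1. What happens to the two carbon-oxygen bonds?

A: C8-O5 rises to a double bond. C9-O1 drops to a single bond. The secondary alcohol becomes a ketone, and the acid carbon C9 ends with two hydroxyl groups and a hydrogen. The carbon between C8 and C9 keeps its two hydroxyl groups throughout.

B: And the shape of the saddle point?

A: At the saddle point the reacting atoms form a ring of six atoms: C8, H8, C9, O1, H5 and O5.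

B: Then the open questions are these. How high is the barrier for handing over both hydrogens in the same step? Which number belongs to which level? And where do the geometries come from?

A: A convention comes before any energy: what follows is electronic energy at B3LYP-D3(BJ)/def2-SVP in the gas phase wherever nothing else is named, with each barrier counted from the minimum at the reactant end of the path. The saddle point and the minima on both sides were optimised there, and the other levels are single points on those structures.

B: Good. The barrier, then, level by level?

A: For this saddle point, with the saddle point and the minima on both sides kept as optimised at B3LYP-D3(BJ)/def2-SVP, the barrier in electronic energy above the minimum at the reactant end of the path in the gas phase comes to 67.0 kcal/mol at B3LYP-D3(BJ)/def2-SVP, 71.1 kcal/mol at M06-2X/def2-TZVP and 70.5 kcal/mol at ωB97M-V/def2-TZVP.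

B: What separates the two ends of the path at the geometry's own level?

A: The computed value is an 18.3 kcal/mol reaction energy in electronic energy between the minima at the two ends of the path at B3LYP-D3(BJ)/def2-SVP in the gas phase.

B: Now the second level in your list. What is the shift in the barrier, and what is the reaction energy?

A: For the barrier, going from B3LYP-D3(BJ)/def2-SVP to M06-2X/def2-TZVP//B3LYP-D3(BJ)/def2-SVP, in electronic energy in the gas phase, raises the barrier, counted from the minimum at the reactant end of the path, by 4.1 kcal/mol. Between the minima the single points give a 16.4 kcal/mol reaction energy in electronic energy between the minima at the two ends of the path at M06-2X/def2-TZVP//B3LYP-D3(BJ)/def2-SVP in the gas phase.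

B: And the third level?

A: Its single points leave a 16.9 kcal/mol reaction energy in electronic energy between the minima at the two ends of the path at ωB97M-V/def2-TZVP//B3LYP-D3(BJ)/def2-SVP in the gas phase. As for the barrier, going from B3LYP-D3(BJ)/def2-SVP to ωB97M-V/def2-TZVP//B3LYP-D3(BJ)/def2-SVP, in electronic energy in the gas phase, raises the barrier, counted from the minimum at the reactant end of the path, by 3.6 kcal/mol.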